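The forecaster thought of a five-membered ring closing across a triple bond on seeing `Fc1c(F)c(F)c([C:8]#[N+:6][S-:2])c(F)c1F.CC(C)(C)[C:9]#[CH:4]>>CC(C)(C)[c:9]1[c:8](-c2c(F)c(F)c(F)c(F)c2F)[n:6][s:2][cH:4]1`. The step drawn here, read from left to right, is a 1,3-dipolar cycloaddition of a nitrile sulfide to an alkyne. Two bonds must form, C8-C9 and S2-C4. Before anything else, who brings which atom? Here partner A is `Fc1c(F)c(F)c([C:8]#[N+:6][S-:2])c(F)c1F`, which bears S2, N6 and C8, and partner B is `[CH:4]#[C:9]C(C)(C)C`, which bears C4 and C9. The drawing puts the pentafluorophenyl group on C8 and the tert-butyl group on C9, while C4 is the alkyne carbon that bears one hydrogen. In the product, N6 lies between C8 and S2, and the ring runs on through C4 and C9.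

What could be said from these structures alone? The forecaster reasoned that the pentafluorophenyl group should pull electrons out of partner A and make it the acceptor. It reasoned that the alkyne should act as the donor. The forecaster expected the empty orbital of partner A to have its largest coefficient on C8, and that should draw C8-C9 in tighter than S2-C4. In the forecaster's view a sulfur-carbon bond would be long even when complete, so S2-C4 should stay the longer contact at the saddle point. The tert-butyl group and the aryl group should also push C8-C9 somewhat longer than in a case without them. The forecaster judged partner A to be reactive and cheap to distort; it concluded that the barrier should be low. It inferred that the transition state should come early, with both new bonds still long.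

Three things need checking: the lengths of the new contacts, the position of the saddle point along the path, and its height. Start with the carbon-carbon contact. The optimised saddle point has a C8-C9 distance of 2.46 Å at the transition state. The forecast of 2.30 Å for C8-C9 is 0.16 Å shorter than the calculated value. What about the sulfur end? The same structure shows an S2-C4 distance of 2.60 Å. The forecast of 2.60 Å for S2-C4 is exactly the calculated value and counts as a hit. What distances must these contacts finally reach? The finished ring has a C8-C9 distance of 1.45 Å at the product end of the path and an S2-C4 distance of 1.72 Å.

A distance alone leaves open how much bond is present, and that needs a definition: bond orders are Wiberg bond orders in the IAO basis and charges are IAO charges, at B3LYP-D3(BJ)/def2-SVP. The saddle point carries a C8-C9 bond order of 0.22 at the transition state and an S2-C4 bond order of 0.27. The multiple bonds of the partners stand at a C8-N6 bond order of 2.14 and a C9-C4 bond order of 2.60. How much of the journey do the new bonds have behind them? C8-C9 has covered 18% of the way to its product bond order, and S2-C4 has covered 22% of the way to its product bond order. On average the two forming bonds stand at 20% of their change in bond order. The path has a single stage. On the position of the saddle point along the path, the blind forecast that the transition state would be early holds: this is an early transition state.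

Has any charge moved by this point? Partner A has given up 0.03 e of charge at the transition state, and partner B has taken up 0.03 e of charge at the transition state. Which pairing of frontier orbitals has the narrower spacing? The gap from the HOMO of partner A to the LUMO of partner B at B3LYP-D3(BJ)/def2-SVP, 7.6 eV, is larger than the gap from the HOMO of partner B to the LUMO of partner A at B3LYP-D3(BJ)/def2-SVP, 4.7 eV.

The remaining questions concern energy, and the convention comes now: barriers are counted from the separated molecules; unless something else is named they are given in electronic energy, in the gas phase, at ωB97M-V/def2-TZVP//B3LYP-D3(BJ)/def2-SVP. What does it cost to bend each partner into its saddle-point shape? The electronic distortion energy of partner A at B3LYP-D3(BJ)/def2-SVP in the gas phase, 14.9 kcal/mol, is larger than that of partner B, 12.5 kcal/mol. Against those costs stands an electronic interaction energy of -17.1 kcal/mol between the two distorted partners at the transition state at B3LYP-D3(BJ)/def2-SVP in the gas phase. What does the whole step deliver? The calculation has a reaction energy in electronic energy between the separate, relaxed molecules of the two sides at ωB97M-V/def2-TZVP//B3LYP-D3(BJ)/def2-SVP in the gas phase that comes to -87.7 kcal/mol. What does a surrounding medium do to the climb? Going from the gas phase to the SMD (solvation model based on density) continuum model of toluene at B3LYP-D3(BJ)/def2-SVP, in electronic energy, raises the barrier, counted from the separated molecules, by 2.5 kcal/mol. For the polar case, going from the gas phase to the SMD (solvation model based on density) continuum model of acetonitrile at B3LYP-D3(BJ)/def2-SVP, in electronic energy, raises the barrier, counted from the separated molecules, by 2.9 kcal/mol. How firm is the height from one method to the next? With the saddle point and the minima on both sides kept as optimised at B3LYP-D3(BJ)/def2-SVP, the barrier in electronic energy above the separated molecules in the gas phase comes to 10.2 kcal/mol at B3LYP-D3(BJ)/def2-SVP, 13.0 kcal/mol at B3LYP-D3(BJ)/def2-TZVP, 13.0 kcal/mol at ωB97X-D/def2-SVP, 16.0 kcal/mol at ωB97X-D/def2-TZVP and 13.6 kcal/mol at ωB97M-V/def2-TZVP. The blind forecast of 14.0 kcal/mol for the barrier in electronic energy above the separated molecules at ωB97M-V/def2-TZVP//B3LYP-D3(BJ)/def2-SVP in the gas phase lies 0.4 kcal/mol over the calculated value and counts as a hit.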